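As drawn, the reactant `CC(C)[C:5](=[N:8]\C)/[CH:2]=[C:9](/C)[O:3][C:4](C)=O` bears an isopropyl group on C5, a methyl group on N8, a methyl group on C9 and one hydrogen on C2, and its O3 links C9 to the acetyl carbon C4. The product is `CC(C)/[C:5]([N:8](C)[C:4](C)=O)=[CH:2]/[C:9](C)=[O:3]`. The step drawn here, read from left to right, is a 1,5-shift of an acyl group from oxygen to nitrogen.

The reactant is at once an imine, at C5 and N8, and an enol acetate, at C2, C9 and O3. The chain N8, C5, C2, C9, O3 runs through five atoms and joins the nitrogen to the oxygen that holds the acetyl group. The product is an enamide, with N8 as the amide nitrogen of the acetyl group, and a methyl ketone, with O3 as the ketone oxygen on C9. N8-C4 is the new bond on the product side. O3-C4 is gone, and C4 passes from O3 to N8 with its methyl group and its carbonyl oxygen. Along the chain, C5-C2 rises to a double bond and C9-O3 rises to a double bond. N8-C5 drops to a single bond, and C2-C9 drops to a single bond. Both sides of the step are drawn with no formal charge.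

The energies are electronic, in the gas phase; a reaction energy is the difference between the reactant and the product, each at its lowest located minimum; only the level of the energy changes: the geometries are those of B3LYP-D3(BJ)/def2-SVP. From B3LYP-D3(BJ)/def2-SVP to B3LYP-D3(BJ)/def2-TZVP this step's reaction energy goes from -12.0 kcal/mol to -10.8 kcal/mol: the reaction energy shifts by +1.2 kcal/mol. In this class, with 156 steps counted, the shift has a median of +1.5 kcal/mol, eight of ten from +0.6 kcal/mol to +2.4 kcal/mol; among those counted, this step lies inside that span. For a further step of this class, add 1.5 kcal/mol to its reaction energy at B3LYP-D3(BJ)/def2-SVP to estimate the one at B3LYP-D3(BJ)/def2-TZVP, with a margin of 0.9 kcal/mol, that span's farthest reach from its median; what the margin covers is the shift's spread among the counted steps, not the error of either level. On this step: -12.0 kcal/mol plus 1.5 kcal/mol gives -10.5 kcal/mol, where B3LYP-D3(BJ)/def2-TZVP gives -10.8 kcal/mol, 0.3 kcal/mol away, inside the margin.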